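I start with the drawing: `O=[C:3]=[CH2:5].CC(C)(C(F)(F)F)[C:6]#[CH:7]>>CC(C)(C(F)(F)F)[C:6]1=[CH:7][CH2:5][C:3]1=O`. C3 carries the oxygen and is double-bonded to C5, a methylene end. C7 is the alkyne end with its hydrogen. C6 is the inner alkyne carbon, and next to it stands a quaternary carbon with two methyl groups and a trifluoromethyl group. C5-C7 forms. C3-C6 forms. C5-C3 drops to a single bond. C6-C7 is drawn triple on the left and double on the right. The product holds a four-membered ring with a ketone in it. The step drawn here, read from left to right, is a [2+2] cycloaddition of a ketene with an alkyne to a cyclobutenone.

That settles the bonds. Now the open part. How high is the saddle point? Does the barrier stay one number when I change the kind of energy? What happens when I change the level on the same geometries? And the medium? I need a convention before I touch any number. What follows is electronic energy at ωB97M-V/def2-TZVP on geometries from B3LYP-D3(BJ)/def2-SVP in the gas phase wherever nothing else is named, with each barrier counted from the separated molecules. On that footing I write down a barrier of 29.9 kcal/mol in electronic energy above the separated molecules at ωB97M-V/def2-TZVP//B3LYP-D3(BJ)/def2-SVP in the gas phase. That is my anchor.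

Now I go through the kinds of energy, one at a time. Zero-point energy comes next, and the saddle point carries a barrier of 31.6 kcal/mol in electronic energy with zero-point energy above the separated molecules at ωB97M-V/def2-TZVP//B3LYP-D3(BJ)/def2-SVP in the gas phase. Enthalpy is the next kind, and I note a barrier of 30.7 kcal/mol in enthalpy above the separated molecules at ωB97M-V/def2-TZVP//B3LYP-D3(BJ)/def2-SVP in the gas phase. Then free energy, where I commit to a barrier of 43.5 kcal/mol in free energy (harmonic, 1 atm) above the separated molecules at ωB97M-V/def2-TZVP//B3LYP-D3(BJ)/def2-SVP in the gas phase. I change the treatment of the low modes and get a barrier of 43.9 kcal/mol in free energy (low modes after Grimme, 1 atm) above the separated molecules at ωB97M-V/def2-TZVP//B3LYP-D3(BJ)/def2-SVP in the gas phase. One choice remains. A standard state fixes the reference at which each dissolved species counts, here unit molarity rather than unit pressure. With that reference the harmonic treatment gives a barrier of 41.6 kcal/mol in free energy (harmonic, 1 M) above the separated molecules at ωB97M-V/def2-TZVP//B3LYP-D3(BJ)/def2-SVP in the gas phase. The low-mode treatment gives a barrier of 42.0 kcal/mol in free energy (low modes after Grimme, 1 M) above the separated molecules at ωB97M-V/def2-TZVP//B3LYP-D3(BJ)/def2-SVP in the gas phase.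

I go back to electronic energy, keep the geometries and change the level. On the geometries optimised at B3LYP-D3(BJ)/def2-SVP, the saddle point's and those of the minima on both sides, the barrier in electronic energy above the separated molecules in the gas phase comes to 22.8 kcal/mol at B3LYP-D3(BJ)/def2-SVP, 22.9 kcal/mol at PBE0-D3(BJ)/def2-TZVP, 28.5 kcal/mol at ωB97X-D/6-311+G(d,p) and 29.9 kcal/mol at ωB97M-V/def2-TZVP. I check each one against the level of the geometry. Set against B3LYP-D3(BJ)/def2-SVP, PBE0-D3(BJ)/def2-TZVP//B3LYP-D3(BJ)/def2-SVP moves the barrier, counted from the separated molecules, by 0.1 kcal/mol, which counts as about the same, both in electronic energy in the gas phase. Set against B3LYP-D3(BJ)/def2-SVP, ωB97X-D/6-311+G(d,p)//B3LYP-D3(BJ)/def2-SVP raises the barrier, counted from the separated molecules, by 5.7 kcal/mol, both in electronic energy in the gas phase.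

One question from my list stays open. Going from the gas phase to a conductor-like polarizable continuum model of acetonitrile at B3LYP-D3(BJ)/def2-SVP, in electronic energy, moves the barrier, counted from the separated molecules, by 0.6 kcal/mol, which counts as about the same, and going from the gas phase to the SMD (solvation model based on density) continuum model of acetonitrile at B3LYP-D3(BJ)/def2-SVP, in electronic energy, moves the barrier, counted from the separated molecules, by 0.9 kcal/mol, which counts as about the same. Going from the gas phase to a conductor-like polarizable continuum model of toluene at B3LYP-D3(BJ)/def2-SVP, in electronic energy, moves the barrier, counted from the separated molecules, by 0.3 kcal/mol, which counts as about the same, and going from the gas phase to the SMD (solvation model based on density) continuum model of toluene at B3LYP-D3(BJ)/def2-SVP, in electronic energy, moves the barrier, counted from the separated molecules, by 0.6 kcal/mol, which counts as about the same.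

Now I ask where the step leads. The step has a reaction energy of -39.4 kcal/mol in electronic energy between the minima at the two ends of the path at B3LYP-D3(BJ)/def2-SVP in the gas phase. The path shows a reaction energy of -37.2 kcal/mol in electronic energy between the minima at the two ends of the path at ωB97M-V/def2-TZVP//B3LYP-D3(BJ)/def2-SVP in the gas phase.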